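`C[C:3]#[N+:7][CH2-:8].COc1ccccc1[C:4]#[C:5]C>>COc1ccccc1[C:4]1=[C:5](C)[C:3](C)=[N:7][CH2:8]1`

`[CH:3]#[N+:7][CH2-:8].COc1ccccc1[C:4]#[C:5]C>>COc1ccccc1[C:4]1=[C:5](C)[CH:3]=[N:7][CH2:8]1`

The two reactions shown share their class: either one, taken from left to right as drawn, is a 1,3-dipolar cycloaddition of a nitrile ylide to an alkyne.

One group separates the two structures: the methyl member has a methyl group on C3, and the hydrogen member has a hydrogen atom there. The left-hand side of each reaction holds two molecules. One is the nitrile ylide, a chain of C3, N7 and C8 in which C3 and N7 share a triple bond, N7 bears a positive formal charge and the methylene end C8 bears a negative one. The other, in both members, is an alkyne: C4 and C5 share a triple bond, C5 bears a methyl group, and C4 bears a benzene ring with a methoxy group ortho to that attachment. The right-hand side of each reaction is one neutral molecule with a ring of five atoms, running from C3 through C5, C4, C8 and N7 back to C3. It has two bonds that the left-hand side lacks: C3-C5 and C8-C4. C3-N7 and C5-C4 are triple on the left-hand side and double on the right-hand side, and the formal charges on N7 and C8 are absent there. The changed group sits on C3 on both sides, directly on an atom whose bonds change: on the left-hand side C3 is the chain end bonded to N7, and on the right-hand side it is the ring atom between C5 and N7.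

In the solvent model no structure is relaxed again: reactants and products stand as optimised in the gas phase; right-hand side less left-hand side, taken between the separate, relaxed molecules of the two sides: that is either member's reaction energy; the four reaction energies are electronic energies, computed at B3LYP-D3(BJ)/def2-SVP; lower means further towards the negative; at 1.0 kcal/mol or less apart, two reaction energies are too close to call. The methyl member's reaction energy in the gas phase amounts to -91.3 kcal/mol, the hydrogen member's to -90.2 kcal/mol; the methyl member's reaction energy is the lower of the two, by 1.1 kcal/mol. In a conductor-like polarizable continuum model of acetonitrile the reaction energy of the methyl member is -89.8 kcal/mol and that of the hydrogen member -88.2 kcal/mol; the two differ by 1.6 kcal/mol, with the methyl member the lower. Subtracting the methyl member's reaction energy from the hydrogen member's gives the energy of a formal exchange: the hydrogen member's reaction forwards, the methyl member's backwards. Putting the conductor-like model of acetonitrile in place of the gas phase shifts the methyl member's reaction energy by +1.5 kcal/mol and the hydrogen member's by +2.0 kcal/mol; with its sign, the difference is +1.1 kcal/mol before and +1.6 kcal/mol after the change, 0.5 kcal/mol apart. From 305 reactions of this class 330 pairs were formed and counted: a reaction energy shifts by 1.0 kcal/mol in the median, a difference by 0.3 kcal/mol (sizes only); eight in ten differences change by 0.6 kcal/mol at most; for the 193 pairs that can be ranked in the gas phase, the ranking in the conductor-like model of acetonitrile is the same in 177, reversed in none and too close to call in 16; this pair was itself counted for the class. On a further pair from this class, take the difference in the conductor-like model of acetonitrile to be its value in the gas phase: within 0.6 kcal/mol of that value eight times out of ten; the ranking is kept in 177 of 193 ranked pairs; for a single reaction energy the median shift is 1.0 kcal/mol: at least twice a difference's 0.3 kcal/mol; what is measured is the change of medium, not the error of the continuum model. This pair's own difference changes by 0.5 kcal/mol between the two settings, within the rule's 0.6 kcal/mol; and the methyl member keeps the lower reaction energy from the gas phase to the conductor-like model of acetonitrile.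

How often such an estimate holds was counted on some computed cases of the class; for further cases it may hold less often.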